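The forecaster could see the two structures, the bonds that change, the level and the medium, and it could see no number of the calculation. The step as drawn is `C[C:5]#[CH:6].[H]/N=[CH:8]/[CH2:7]N>>C[CH:5]=[CH2:6].N=[C:8]=[CH:7]N`. In this step, partner A is `[H]/N=[CH:8]/[CH2:7]N`, which bears H8, H7, C7 and C8, and partner B is `[CH:6]#[C:5]C`, which bears C5 and C6. Two bonds form, C5-H7 and C6-H8, and two break, H7-C7 and H8-C8. C7-C8 rises to a double bond, while C5-C6 drops from a triple to a double bond. The atoms H8, H7, C5, C6, C7 and C8 form the ring of six atoms at the transition state. H8 stands on the imine carbon C8, and H7 stands on the saturated carbon C7, which also carries the amino group. C5 carries the methyl group, and C6 is the terminal carbon of the triple bond.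

The forecaster reasoned that adding two hydrogens to the triple bond should release much energy, and that removing them from partner A should cost much. The transition state would then sit near the middle of the path. The forecaster argued that two burdens should fix the barrier: two strong carbon-hydrogen bonds would have to break with little thermodynamic help, and a cumulated product would have to be built. The forecaster judged H8-C8 to be the stronger of the two breaking bonds, so H8 should lag slightly in its transfer. The forecaster reasoned that the amino group on C7 should make H7-C7 the easier bond to loosen, and that the methyl group on C5 should help that carbon accept H7. The forecaster concluded with one length for the forming C5-H7 and one for the lagging H8-C8.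

The optimised saddle point has a C5-H7 distance of 1.41 Å at the transition state, on the way to a C5-H7 distance of 1.10 Å at the product end of the path. The blind forecast of 1.45 Å for C5-H7 at the transition state is 0.04 Å longer than the calculated value and counts as a hit. At C8 the path starts from an H8-C8 distance of 1.11 Å at the reactant end of the path and reaches an H8-C8 distance of 1.38 Å at the transition state. The forecast of 1.35 Å for H8-C8 is 0.03 Å shorter than the calculated value and counts as a hit. Of the other two bonds, C6-H8 at the transition state, 1.34 Å, and H7-C7, 1.34 Å, are about the same.

How far has each bond come? Charges are IAO charges and bond orders are Wiberg bond orders in the IAO basis, at B3LYP-D3(BJ)/def2-SVP. Around H7 the structure carries C5-H7 with a bond order of 0.41 at the transition state and H7-C7 with a bond order of 0.52. At the transition state, H7-C7 and C5-H7 are about equally far along. Around H8 the structure carries C6-H8 with a bond order of 0.49 at the transition state and H8-C8 with a bond order of 0.45. At the transition state, H8-C8 and C6-H8 are about equally far along. The forecaster's guess that H8 would lag does not hold: these bond orders put H8 slightly ahead of H7 in its transfer. Between the carbons the calculation has C7-C8 with a bond order of 1.22 at the transition state and C5-C6 with a bond order of 2.27. The path runs in one stage. On average the four forming and breaking bonds stand at 47% of their change in bond order at the transition state. The blind forecast that the transition state would be central holds: this is a central transition state.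

Charge also passes between the molecules: partner A has given up 0.15 e of charge at the transition state, and partner B has taken up 0.15 e of charge at the transition state.

The cost of reaching this geometry comes next, and what follows is electronic energy at ωB97M-V/def2-TZVP on geometries from B3LYP-D3(BJ)/def2-SVP in the gas phase wherever nothing else is named, with each barrier counted from the complex of the two partners. Of the two molecules, the electronic distortion energy of partner B at B3LYP-D3(BJ)/def2-SVP in the gas phase, 23.5 kcal/mol, is smaller than that of partner A, 49.3 kcal/mol. Once distorted, they meet with an electronic interaction energy of -22.2 kcal/mol between the two distorted partners at the transition state at B3LYP-D3(BJ)/def2-SVP in the gas phase. Across the whole step the calculation arrives at a -4.0 kcal/mol reaction energy in electronic energy between the minima at the two ends of the path at ωB97M-V/def2-TZVP//B3LYP-D3(BJ)/def2-SVP in the gas phase. For the climb itself, keeping the structures of the saddle point and of the minima on both sides as B3LYP-D3(BJ)/def2-SVP gave them, the barrier in electronic energy above the complex of the two partners in the gas phase is 54.1 kcal/mol at B3LYP-D3(BJ)/def2-SVP, 64.4 kcal/mol at M06-2X/def2-TZVP and 64.1 kcal/mol at ωB97M-V/def2-TZVP. The blind forecast of 42.0 kcal/mol for the barrier in electronic energy above the complex of the two partners at ωB97M-V/def2-TZVP//B3LYP-D3(BJ)/def2-SVP in the gas phase lies 22.1 kcal/mol under the calculated value.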